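In `[CH2:1]=[N+:4]=[N-:3].O=S(=O)(c1ccc(Cl)cc1)[C:8]#[N:2]>>O=S(=O)(c1ccc(Cl)cc1)[C:8]1=[N:2][N:3]=[N:4][CH2:1]1`, two bonds have to be made, C1-C8 and N3-N2, and no pair of atoms joined on the left is parted on the right. As drawn, from left to right, this step is a 1,3-dipolar cycloaddition of a diazo compound to a nitrile. The diazo reactant is diazomethane, a chain of three heavy atoms: the methylene carbon C1, carrying two hydrogens, is double-bonded to N4, and N4 is double-bonded to the terminal nitrogen N3. As drawn, N4 has a formal positive charge and N3 a formal negative charge. The nitrile reactant is a sulfonyl cyanide. Its carbon C8 is triple-bonded to N2 and singly bonded to sulfur; that sulfur carries two oxygens, each by a double bond, and a benzene ring with a chlorine para to the sulfur. N2 is terminal and carries no substituent. The new bonds join the ends of the two reactants: the carbon end of the diazo chain, C1, is bonded to the nitrile carbon C8, and the nitrogen end, N3, to the nitrile nitrogen N2. The product is one neutral molecule with a ring of five atoms, two carbons and three nitrogens in a row. Starting from C8, the ring runs through a double bond to N2, a single bond to N3, a double bond to N4, a single bond to C1 and a single bond back to C8. C1-N4 drops to a single bond. C8-N2, triple in the reactant, is a double bond in the product. The formal charges on N4 and N3 are gone. The sulfonyl group is a substituent of the ring at C8, and C1, with its two hydrogens, is the one saturated ring atom. All energies are electronic energies in the gas phase; a reaction energy is the difference between the separate, relaxed molecules of the two sides; one set of geometries, optimised at B3LYP-D3(BJ)/def2-SVP, serves both levels. For this step the calculation gives a reaction energy of -20.8 kcal/mol at M06-2X/def2-TZVP and of -24.5 kcal/mol at ωB97M-V/def2-TZVP: a shift of -3.7 kcal/mol. Among the 63 steps counted for this class, the median shift is -4.5 kcal/mol, with eight of ten between -5.3 kcal/mol and -3.9 kcal/mol; among those counted, this step lies over that span. With a further step of this class in hand, its reaction energy at M06-2X/def2-TZVP less 4.5 kcal/mol stands for the one at ωB97M-V/def2-TZVP, usually to within 0.8 kcal/mol (how far that span reaches from its median); it is the shift's spread that the margin measures: how near either level comes to the true value is another matter. For this step the rule yields -20.8 kcal/mol less 4.5 kcal/mol, that is -25.3 kcal/mol; the value computed at ωB97M-V/def2-TZVP is -24.5 kcal/mol, 0.8 kcal/mol away, inside the margin; a step beyond the span's end nearer the median can still lie inside the margin, which is the span's longer side.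

How often such an estimate holds was counted on some computed cases of the class; for further cases it may hold less often.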